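`CC[C@@H]1[C@@H]([N+](=O)[O-])[C@H:1]2[CH:7]=[N:8][C@:5]1(C)[N:2]=[N:6]2>>CC[C@@H]1[C@@H]([N+](=O)[O-])[CH:1]=[CH:7][N:8]=[C:5]1C.[N:6]#[N:2]`

`C[C@:5]12[C@@H](C(F)(F)F)[C@H]([N+](=O)[O-])[C@H:1]([CH:7]=[N:8]1)[N:6]=[N:2]2>>C[C:5]1=[N:8][CH:7]=[CH:1][C@@H]([N+](=O)[O-])[C@@H]1C(F)(F)F.[N:6]#[N:2]`

The pair shown is made of two reactions of a single class: each time, from left to right as drawn, a retro-Diels-Alder loss of dinitrogen from the bridged adduct of an azine and an alkene or allene.

One group separates the two drawings: the ethyl member has an ethyl group on the carbon where the trifluoromethyl member has a trifluoromethyl group. On the left of each arrow stands a single molecule, a bridged bicycle with C1 and C5 as its bridgeheads. The bridges between them are C7 and N8, N2 and N6, and two further ring carbons. On the right of each arrow stand two molecules, a six-membered ring and dinitrogen. Dinitrogen is made of N2 and N6, with nothing else attached. The ring on the right holds C1, C7, N8, C5 and the two further carbons. The bond changes are the same for both members. Two bonds break, C5-N2 and N6-C1. C5-N8 rises to a double bond, and C1-C7 rises to a double bond. C7-N8 drops to a single bond. N2-N6, a double bond on the left, is a triple bond on the right. The changed group sits on the ring carbon bonded to C5, on both sides of the arrow. That carbon is next to C5, and its own bonds stay as drawn, so the group stands next to an atom whose bonds change and on none of those atoms itself.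

The same structures, those optimised in the gas phase, are used in both media; a reaction energy is, for both members, the difference between the separate, relaxed molecules of the two sides, left-hand side subtracted from right-hand side; two reaction energies within 1.0 kcal/mol of each other are too close to call; otherwise the more negative one is named as the lower; neither the kind of energy nor the level changes: each number is an electronic reaction energy at B3LYP-D3(BJ)/def2-SVP.

In the gas phase the ethyl member shows a reaction energy of -33.4 kcal/mol, the trifluoromethyl member one of -35.4 kcal/mol: a difference of 2.0 kcal/mol, and the trifluoromethyl member lies lower.

In a conductor-like polarizable continuum model of acetonitrile, -32.2 kcal/mol is computed as the reaction energy of the ethyl member, -33.7 kcal/mol as that of the trifluoromethyl member, so that the trifluoromethyl member lies 1.5 kcal/mol lower.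

Subtracting the ethyl member's reaction energy from the trifluoromethyl member's gives the energy of a formal exchange: the trifluoromethyl member's reaction forwards, the ethyl member's backwards.

Putting the conductor-like model of acetonitrile in place of the gas phase shifts the ethyl member's reaction energy by +1.2 kcal/mol and the trifluoromethyl member's by +1.7 kcal/mol; with its sign, the difference is -2.0 kcal/mol before and -1.5 kcal/mol after the change, 0.5 kcal/mol apart.

From 385 reactions of this class 416 pairs were formed and counted: the median sizes are 2.4 kcal/mol for the shift of a reaction energy and 0.3 kcal/mol for the change of a difference; in eight pairs out of ten the change stays at 0.7 kcal/mol or less; ranking is possible in the gas phase for 191 pairs: in the conductor-like model of acetonitrile the ranking comes out the same in 157, opposite in none, too close to call in 34; this pair was itself counted for the class.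

Looking ahead to the next pair of this class, the difference in the conductor-like model of acetonitrile can be put equal to the one in the gas phase, a rule that is off by 0.7 kcal/mol or less eight times out of ten; in 157 of the 191 ranked pairs the lower member stays the same; one reaction energy alone shifts by 2.4 kcal/mol in the median, at least double the 0.3 kcal/mol of a difference; what is measured is the change of medium, not the error of the continuum model.

In this pair the difference changes by 0.5 kcal/mol, within the rule's 0.7 kcal/mol; and the trifluoromethyl member keeps the lower reaction energy from the gas phase to the conductor-like model of acetonitrile.

How often such an estimate holds was counted on some computed cases of the class; for further cases it may hold less often.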